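Good morning, everyone. Start with the ring of five atoms in which the bonds change, and read it off the drawing: `CC(=O)/[CH:4]=[N+:1](/C)[O-:9].CNC(=O)[CH:5]=[CH2:2]>>CNC(=O)[C@H:5]1[C@@H:4](C(C)=O)[N:1](C)[O:9][CH2:2]1`. The step drawn here, read from left to right, is a 1,3-dipolar cycloaddition of a nitrone to an alkene. Three of the ring atoms, C4, N1 and O9, come from one molecule; C5 and C2 come from the other. C4 carries an acetyl group, N1 a methyl group and C5 the methylcarbamoyl group. N1 bears the positive formal charge and O9 the negative one. Two bonds form, C4-C5 and O9-C2. C4-N1 drops to a single bond, and C5-C2 drops to a single bond as well. The transition state we look at today is the exo one.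

Now you want one number for the barrier, and that opens some questions. How high is the saddle point? From where do you count? What happens to the number when you change the method?

The setting, unless another is named: electronic energy, ωB97M-V/def2-TZVP//B3LYP-D3(BJ)/def2-SVP, the gas phase, with a barrier measured from the separated molecules. How high, then? The calculation arrives at a barrier that comes to 12.6 kcal/mol in electronic energy above the separated molecules at ωB97M-V/def2-TZVP//B3LYP-D3(BJ)/def2-SVP in the gas phase.

Next, the starting point. The two partners can also meet in a complex, and that complex is a zero of its own. Counted from there, you get a barrier that comes to 18.0 kcal/mol in electronic energy above the complex of the two partners at ωB97M-V/def2-TZVP//B3LYP-D3(BJ)/def2-SVP in the gas phase. Now turn to the level used for the geometries. How far apart do the two zeros lie there? Counted from the complex of the two partners the barrier in electronic energy at B3LYP-D3(BJ)/def2-SVP in the gas phase is 8.6 kcal/mol higher than counted from the separated molecules. The depth of the complex is no sharp number here: in a double-zeta basis close partners borrow each other's basis functions, and that lowers both the complex and the transition state by a few kcal/mol against the separated molecules.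

What about the method? Hold the geometries fixed and change the level alone. On the geometries optimised at B3LYP-D3(BJ)/def2-SVP, the saddle point's and those of the minima on both sides, the barrier in electronic energy above the separated molecules in the gas phase comes to 7.9 kcal/mol at B3LYP-D3(BJ)/def2-SVP, 18.6 kcal/mol at B3LYP/6-31G(d), 13.7 kcal/mol at ωB97X-D/6-311+G(d,p), 15.3 kcal/mol at ωB97X-D/def2-TZVP and 12.6 kcal/mol at ωB97M-V/def2-TZVP. You can also set each of these against the geometry's own level. Take one comparison: in electronic energy in the gas phase, the change from B3LYP-D3(BJ)/def2-SVP to B3LYP/6-31G(d)//B3LYP-D3(BJ)/def2-SVP raises the barrier, counted from the separated molecules, by 10.7 kcal/mol. Here is a second: in electronic energy in the gas phase, the change from B3LYP-D3(BJ)/def2-SVP to ωB97X-D/6-311+G(d,p)//B3LYP-D3(BJ)/def2-SVP raises the barrier, counted from the separated molecules, by 5.8 kcal/mol. And a third: in electronic energy in the gas phase, the change from B3LYP-D3(BJ)/def2-SVP to ωB97X-D/def2-TZVP//B3LYP-D3(BJ)/def2-SVP raises the barrier, counted from the separated molecules, by 7.4 kcal/mol.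

What does a surrounding continuum do? Here is one model: at B3LYP-D3(BJ)/def2-SVP, in electronic energy, a conductor-like polarizable continuum model of toluene in place of the gas phase raises the barrier, counted from the separated molecules, by 1.4 kcal/mol. Beside it stands a second: at B3LYP-D3(BJ)/def2-SVP, in electronic energy, the SMD (solvation model based on density) continuum model of toluene in place of the gas phase raises the barrier, counted from the separated molecules, by 2.0 kcal/mol. Now a third: at B3LYP-D3(BJ)/def2-SVP, in electronic energy, a conductor-like polarizable continuum model of acetonitrile in place of the gas phase raises the barrier, counted from the separated molecules, by 2.7 kcal/mol. A fourth completes the set: at B3LYP-D3(BJ)/def2-SVP, in electronic energy, the SMD (solvation model based on density) continuum model of acetonitrile in place of the gas phase raises the barrier, counted from the separated molecules, by 2.6 kcal/mol.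

Where does the step lead? It ends in the closed ring of `CNC(=O)[C@@H]1CON(C)[C@@H]1C(C)=O`. The step shows a reaction energy that comes to -20.9 kcal/mol in electronic energy between the minima at the two ends of the path at B3LYP-D3(BJ)/def2-SVP in the gas phase. The path carries a reaction energy that comes to -28.5 kcal/mol in electronic energy between the minima at the two ends of the path at ωB97M-V/def2-TZVP//B3LYP-D3(BJ)/def2-SVP in the gas phase.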